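Look at the reaction on the board, class: `C[C:5](=[O:9])/[CH:3]=[CH:1]/O.C=[CH2:7]>>C=[CH:7][CH:1](O)/[CH:3]=[C:5](/C)[OH:9]`. Which bonds have to be made and broken? Two bonds form, C1-C7 and O9-H7, and one breaks, C7-H7. H7 leaves C7 of ethene and ends up on O9, while C7 attaches to C1, the carbon that carries the hydroxyl group. Three more bonds change in the same step. C5-O9 drops to a single bond, C5-C3 rises to a double bond, and C1-C3 drops to a single bond. What do you have on the right? The double bond of ethene stays, now as a vinyl group on C1, and C5 carries its methyl group and a new hydroxyl group.

Walk round the atoms involved: C1, C3, C5, O9, H7, C7. At the saddle point these reacting atoms form a ring of six atoms. This saddle point and the minima on both sides were optimised at B3LYP-D3(BJ)/def2-SVP, and every other level you meet today is a single point on those geometries. Two questions are open. How high is the barrier at that level, and what does each of the other levels give for it?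

Unless something else is named, an energy here is an electronic energy at B3LYP-D3(BJ)/def2-SVP in the gas phase, and a barrier is counted from the separated molecules. The calculation at the geometry's own level gives a barrier in electronic energy above the separated molecules at B3LYP-D3(BJ)/def2-SVP in the gas phase that comes to 37.6 kcal/mol. Now leave the dispersion term off, keep the geometries, and you arrive at a barrier in electronic energy above the separated molecules at B3LYP/def2-SVP//B3LYP-D3(BJ)/def2-SVP in the gas phase that comes to 43.1 kcal/mol. How much is that term worth here? At B3LYP-D3(BJ)/def2-SVP, in electronic energy, the D3(BJ) dispersion term lowers the barrier, counted from the separated molecules, by 5.5 kcal/mol.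

Next, change the functional and the basis set in one move. What do you read at M06-2X/def2-TZVP? This single point yields a barrier in electronic energy above the separated molecules at M06-2X/def2-TZVP//B3LYP-D3(BJ)/def2-SVP in the gas phase that comes to 42.4 kcal/mol. And the shift from the geometry's own level? Going from B3LYP-D3(BJ)/def2-SVP to M06-2X/def2-TZVP//B3LYP-D3(BJ)/def2-SVP, in electronic energy in the gas phase, raises the barrier, counted from the separated molecules, by 4.8 kcal/mol.

The last single point yields a barrier in electronic energy above the separated molecules at ωB97M-V/def2-TZVP//B3LYP-D3(BJ)/def2-SVP in the gas phase that comes to 43.3 kcal/mol. What is the shift this time? Going from B3LYP-D3(BJ)/def2-SVP to ωB97M-V/def2-TZVP//B3LYP-D3(BJ)/def2-SVP, in electronic energy in the gas phase, raises the barrier, counted from the separated molecules, by 5.7 kcal/mol.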